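`C[C@H:9]1[CH:3]=[C:5](c2cc(F)cc(F)c2)[CH2:1][C:6]1=[O:4]>>C/[CH:9]=[CH:3]/[C:5](c1cc(F)cc(F)c1)=[CH2:1].[C-:6]#[O+:4]`

`C[C@H:9]1[CH:3]=[C:5](C=O)[CH2:1][C:6]1=[O:4]>>C/[CH:9]=[CH:3]/[C:5](C=O)=[CH2:1].[C-:6]#[O+:4]`

The pair shown is made of two reactions of a single class: from left to right as drawn, a cheletropic loss of carbon monoxide from a cyclic ketone to a diene each time.

The single change between the two structures is the group on C5: a 3,5-difluorophenyl ring in the 3,5-difluorophenyl member, a formyl group in the formyl member. On the left-hand side of each reaction stands one molecule, a five-membered cyclic ketone with one ring double bond and a methyl substituent. Its ring runs from the carbonyl carbon C6 through C9, which bears the methyl group, to C3 and C5, and closes through the methylene carbon C1 back to C6. The right-hand side holds two molecules: an open-chain diene and carbon monoxide, which consists of C6 and O4. In both reactions C9-C6 and C1-C6 are gone on the right-hand side. The diene has double bonds at C9-C3 and C5-C1, both single bonds on the left-hand side, and C3-C5, the ring double bond on the left-hand side, is a single bond in the diene. C6-O4 is a double bond on the left-hand side and a triple bond on the right-hand side, with a formal negative charge on C6 and a formal positive charge on O4. The changed group stands on C5 on each side, an atom whose own bonds to C3 and C1 change. On the left-hand side, C5 is bonded to neither C9 nor C6 and lies next to C1, one end of a bond that breaks. On the right-hand side, C5 is an inner carbon of the diene.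

Only the medium changes; the reaction energies stay electronic and at B3LYP-D3(BJ)/def2-SVP; a reaction energy is, for both members, the difference between the separate, relaxed molecules of the two sides, left-hand side subtracted from right-hand side; the structures of reactants and products were optimised once, in the gas phase, and both media use them; a difference of 1.0 kcal/mol or less is too close to call; above that, the lower reaction energy is the more negative or less positive one.

The 3,5-difluorophenyl member's reaction energy in the gas phase amounts to 30.2 kcal/mol, the formyl member's to 28.5 kcal/mol; the difference comes to 1.7 kcal/mol, and the lower value belongs to the formyl member.

For the reaction energy in a conductor-like polarizable continuum model of toluene the calculation returns 31.7 kcal/mol for the 3,5-difluorophenyl member and 30.1 kcal/mol for the formyl member, so that the formyl member lies 1.6 kcal/mol lower.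

The difference, the formyl member's reaction energy less the 3,5-difluorophenyl member's, is itself a reaction energy: that of a formal exchange, the formyl member's reaction run forwards and the 3,5-difluorophenyl member's run backwards.

Putting the conductor-like model of toluene in place of the gas phase shifts the 3,5-difluorophenyl member's reaction energy by +1.5 kcal/mol and the formyl member's by +1.6 kcal/mol: the difference goes from -1.7 kcal/mol to -1.6 kcal/mol, a change of 0.1 kcal/mol.

For 320 pairs from 264 reactions of the class, one reaction energy shifts by 1.3 kcal/mol and a pair's difference by 0.2 kcal/mol (median sizes); in eight pairs out of ten the difference changes by 0.4 kcal/mol at most; a lower member can be named in the gas phase in 192 pairs: in the conductor-like model of toluene the same member is lower in 178, the other in none, and the call is too close in 14; this pair is part of that count.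

Given a further pair from this class, take the difference in the conductor-like model of toluene to be its value in the gas phase: within 0.4 kcal/mol of that value eight times out of ten; of the 192 ranked pairs the ranking survives in 178; one reaction energy alone shifts by 1.3 kcal/mol in the median, at least double the 0.2 kcal/mol of a difference; the accuracy of the continuum model is not what these counts test.

For this pair the rule is off by 0.1 kcal/mol, a miss within the 0.4 kcal/mol that covers eight pairs in ten; the ranking is the same both times: the formyl member lies lower in the gas phase and in the conductor-like model of toluene.

How often such an estimate holds was counted on some computed cases of the class; for further cases it may hold less often.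

On the same geometries the more reliable ωB97M-V/def2-TZVP gives gas-phase reaction energies of +24.7 kcal/mol for the 3,5-difluorophenyl member and +24.5 kcal/mol for the formyl member. By those values the two reaction energies are too close to rank. In toluene, by the same solvent shifts as above, they become +26.2 kcal/mol for the 3,5-difluorophenyl member and +26.1 kcal/mol for the formyl member, so there the two reaction energies are too close to rank.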